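In `N[C-:8](O)/[NH+:2]=[CH:4]\O` the carbon C8 carries an amino group and a hydroxyl group, and it bears the formal negative charge. Its neighbour N2 carries one hydrogen, bears the formal positive charge and is doubly bonded to C4. On C4 sit a hydroxyl group and one hydrogen. The partner is `[H][H]`, two hydrogen atoms joined by Ha-Hb.

What must change to reach `N[CH:8](O)[NH:2][CH2:4]O`? Ha-Hb breaks. C8-Ha forms and C4-Hb forms, in the same step, so the two new bonds end on the two carbons that flank N2.

The saddle point of this step and the minima on both sides were optimised at B3LYP-D3(BJ)/def2-SVP, and each further level here is a single point on those optimised structures. How high is the barrier, and how far does its number differ from level to level? What follows is electronic energy at B3LYP-D3(BJ)/def2-SVP in the gas phase wherever nothing else is named, with each barrier counted from the separated molecules. For this step the calculation finds a barrier in electronic energy above the separated molecules at B3LYP-D3(BJ)/def2-SVP in the gas phase that comes to 12.8 kcal/mol.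

What does M06-2X/def2-TZVP give on those structures? This single point yields a barrier in electronic energy above the separated molecules at M06-2X/def2-TZVP//B3LYP-D3(BJ)/def2-SVP in the gas phase that comes to 16.8 kcal/mol. And what is the shift against the level of the optimisation? In electronic energy in the gas phase, the change from B3LYP-D3(BJ)/def2-SVP to M06-2X/def2-TZVP//B3LYP-D3(BJ)/def2-SVP raises the barrier, counted from the separated molecules, by 4.0 kcal/mol.

What does the remaining level give, again as a single point on the structures of the optimisation? Here the calculation has a barrier in electronic energy above the separated molecules at ωB97M-V/def2-TZVP//B3LYP-D3(BJ)/def2-SVP in the gas phase that comes to 15.9 kcal/mol. What is the shift for this level? In electronic energy in the gas phase, the change from B3LYP-D3(BJ)/def2-SVP to ωB97M-V/def2-TZVP//B3LYP-D3(BJ)/def2-SVP raises the barrier, counted from the separated molecules, by 3.1 kcal/mol.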